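Read as drawn, the diene `Br[c:2]1[cH:7][cH:9][cH:8]o1` is a five-membered ring with one oxygen, and its carbon C2 bears a bromine next to that oxygen. The other carbon beside the oxygen, C8, bears only hydrogen. In `[CH2:5]=[CH:3]C(=O)C(F)(F)F` the carbon C3 carries a ketone group that ends in a trifluoromethyl group, and C5 is an unsubstituted methylene end. The new bonds C2-C5 and C8-C3 close a second ring, and the ring oxygen becomes a bridge in `O=C([C@@H]1C[C@@]2(Br)C=C[C@@H]1O2)C(F)(F)F`. The path treated here is the exo one, with the enone s-cis and a ring of six reacting atoms at the saddle point.

The forecaster reasoned that the trifluoromethyl ketone would make the alkene strongly electrophilic and would ease the climb. It thought that the bromine would dampen the diene slightly. The forecaster judged that the exo approach and the s-cis enone would each add some cost. For the reaction energy, the forecaster argued that the diene would give up its cyclic stabilisation and that a bromine at the bridgehead would cost something further. The release of energy was therefore expected to be limited.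

A convention comes before any value: unless something else is named, an energy here is an electronic energy at ωB97M-V/def2-TZVP on geometries from B3LYP-D3(BJ)/def2-SVP in the gas phase, and a barrier is counted from the separated molecules. For the saddle point the calculation gives a barrier in electronic energy above the separated molecules at ωB97M-V/def2-TZVP//B3LYP-D3(BJ)/def2-SVP in the gas phase that comes to 15.3 kcal/mol. The blind forecast of 16.5 kcal/mol for the barrier in electronic energy above the separated molecules at ωB97M-V/def2-TZVP//B3LYP-D3(BJ)/def2-SVP in the gas phase was 1.2 kcal/mol too high, which counts as a hit. Across the whole step there is a reaction energy in electronic energy between the separate, relaxed molecules of the two sides at ωB97M-V/def2-TZVP//B3LYP-D3(BJ)/def2-SVP in the gas phase that comes to -16.7 kcal/mol. On the energy balance, the blind forecast of -13.0 kcal/mol for the reaction energy in electronic energy between the separate, relaxed molecules of the two sides at ωB97M-V/def2-TZVP//B3LYP-D3(BJ)/def2-SVP in the gas phase was 3.7 kcal/mol too high.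

The same saddle point can be quoted in other kinds of energy. With vibrational terms included, going from electronic energy to electronic energy with zero-point energy at B3LYP-D3(BJ)/def2-SVP in the gas phase raises the barrier, counted from the separated molecules, by 1.3 kcal/mol. Going from electronic energy to enthalpy at B3LYP-D3(BJ)/def2-SVP in the gas phase moves the barrier, counted from the separated molecules, by 0.6 kcal/mol, which counts as about the same. The free energy is a different quantity, and here the computed value is a barrier in free energy (harmonic, 1 atm) above the separated molecules at ωB97M-V/def2-TZVP//B3LYP-D3(BJ)/def2-SVP in the gas phase that comes to 30.1 kcal/mol. Treating the low modes differently leads to a barrier in free energy (low modes after Grimme, 1 atm) above the separated molecules at ωB97M-V/def2-TZVP//B3LYP-D3(BJ)/def2-SVP in the gas phase that comes to 30.8 kcal/mol. The standard state of a free energy names the pressure or concentration at which every species is taken, and for dissolved species the usual choice is a concentration of one mole per litre. With that choice and harmonic modes, the result is a barrier in free energy (harmonic, 1 M) above the separated molecules at ωB97M-V/def2-TZVP//B3LYP-D3(BJ)/def2-SVP in the gas phase that comes to 28.2 kcal/mol.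

The remaining choice is the starting point of the count. The two partners form a complex, and counting from it yields a barrier in electronic energy above the complex of the two partners at ωB97M-V/def2-TZVP//B3LYP-D3(BJ)/def2-SVP in the gas phase that comes to 19.9 kcal/mol.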